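Two bonds form and one bond breaks in `C=[C:3]=[CH:2][C:9](=[C:4]=[NH:6])[N:1](C)N>>[H]/[N:6]=[C:4](/[C:9]1=[CH:2][C:3]1=C)[N:1](C)N`. The reactant is an open chain in which an allene is centred on C3, its end carbon C2 joins that allene to C9, and C9 carries both the cumulated ketenimine unit through C4 to N6 and the methylated hydrazine nitrogen N1. In the product C9, C2 and C3 make up a three-membered ring with a methylene group outside the ring on C3, and N1 stands on the imine carbon C4. As drawn, N1-C4 forms, C9-C3 closes the ring and N1-C9 breaks.

The IAO charges on the labelled atoms, at B3LYP-D3(BJ)/def2-SVP, in e, each at the reactant end of the path, at the transition state and at the product end: C4 0.21, 0.28, 0.21; C9 -0.05, 0.03, 0.02; C3 0.02, 0.05, 0.03; C2 -0.20, -0.38, -0.09; N1 -0.14, -0.04, -0.10; N6 -0.35, -0.37, -0.49.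

C2 is the one labelled carbon that bears a hydrogen; it lies between C9 and the allene carbon C3 in the chain and becomes a ring atom in the product. According to the computed charges, C2 is more negative at the transition state than at either end of the path: by 0.18 e than at the reactant end, by 0.29 e than at the product end. N1 is the hydrazine nitrogen that holds the methyl group and the amino group, bonded to C9 on the reactant side and to C4 on the product side. In the calculation, among the labelled atoms N1 has become more positive by 0.10 e on the way to the transition state, more than any other. Over the set of ring carbons, ketenimine atoms and N1, taken together, the labelled atoms bear more charge, whatever its sign, at the transition state than at either end of the path.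

In the order reactant end of the path, transition state, product end, the bonds that change have these Wiberg orders (IAO basis, at B3LYP-D3(BJ)/def2-SVP): N1-C4 0.03, 0.50, 1.14; C9-C3 0.01, 0.85, 1.03; N1-C9 1.00, 0.79, 0.00; C4-C9 1.65, 1.11, 1.02; C4-N6 2.13, 2.10, 1.73; C9-C2 1.03, 0.97, 1.70; C3-C2 1.86, 1.32, 1.07.

N1 is one end of the bond N1-C4, whose other end is the central carbon of the ketenimine unit, next to C9. C2 belongs to neither N1-C4 nor N1-C9 and is a neighbour of both ends of C9-C3. The frequency analysis at the saddle point characterises the motion of these atoms: the transition state has a single imaginary frequency of 269i cm-1; of the stretching of the three forming and breaking bonds in that mode N1-C4 makes up the largest share, 89%. For the migration of N1 and the closure of the ring in the same step the calculation gives a barrier in electronic energy above the minimum at the reactant end of the path at ωB97M-V/def2-TZVP//B3LYP-D3(BJ)/def2-SVP in the gas phase that comes to 62.7 kcal/mol.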